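`C/[C:9](C1OCCO1)=[S+:5]\[O-:1].FC(F)(F)[CH:3]=[CH2:2]`

Student: How much does the barrier of this step change from one level of theory to another?

Tutor: Two bonds have to be made, C9-C2 and O1-C3, in the reaction `C/[C:9](C1OCCO1)=[S+:5]\[O-:1].FC(F)(F)[CH:3]=[CH2:2]>>C[C@@:9]1(C2OCCO2)[S:5][O:1][C@H:3](C(F)(F)F)[CH2:2]1`. Nothing is broken outright, though C9-S5 drops to a single bond and C2-C3 drops to a single bond. Look at the partners. In `C/[C:9](=[S+:5]\[O-:1])C1OCCO1`, C9 carries a methyl group and a ring with two oxygens, and it is double-bonded to S5, which holds O1. In `[CH2:2]=[CH:3]C(F)(F)F`, C3 carries the trifluoromethyl group and C2 is the methylene end. The product `C[C@:9]1(C2OCCO2)[CH2:2][C@@H:3](C(F)(F)F)[O:1][S:5]1` contains a ring of five atoms: C9, S5, O1, C3 and C2.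

As drawn, from left to right, this step is a 1,3-dipolar cycloaddition of a sulfine (a thiocarbonyl oxide) to an alkene.

At the saddle point the reacting atoms form a ring of five atoms, and the transition state is endo. That saddle point and the minima on both sides were optimised at B3LYP-D3(BJ)/def2-SVP. Every other level here is a single point on those structures. Two questions are now open. What does going to B3LYP-D3(BJ)/6-31G(d) do to the barrier? And what does going to PBE0-D3(BJ)/def2-SVP do to it?

What follows is electronic energy at B3LYP-D3(BJ)/def2-SVP in the gas phase wherever nothing else is named, with each barrier counted from the separated molecules.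

Take the shifts one level at a time. Going from B3LYP-D3(BJ)/def2-SVP to B3LYP-D3(BJ)/6-31G(d)//B3LYP-D3(BJ)/def2-SVP, in electronic energy in the gas phase, moves the barrier, counted from the separated molecules, by 0.0 kcal/mol, which counts as about the same. Turning to the remaining single-point level, going from B3LYP-D3(BJ)/def2-SVP to PBE0-D3(BJ)/def2-SVP//B3LYP-D3(BJ)/def2-SVP, in electronic energy in the gas phase, moves the barrier, counted from the separated molecules, by 0.2 kcal/mol, which counts as about the same.

For the barriers themselves, keeping the structures of the saddle point and of the minima on both sides as B3LYP-D3(BJ)/def2-SVP gave them, the barrier in electronic energy above the separated molecules in the gas phase is 11.6 kcal/mol at B3LYP-D3(BJ)/def2-SVP, 11.6 kcal/mol at B3LYP-D3(BJ)/6-31G(d) and 11.5 kcal/mol at PBE0-D3(BJ)/def2-SVP.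

One question remains: what separates the two sides of the reaction, the reactants and the product, at each level? The step comes with a reaction energy of -44.7 kcal/mol in electronic energy between the separate, relaxed molecules of the two sides at B3LYP-D3(BJ)/def2-SVP in the gas phase. Next in the same order stands a reaction energy of -42.9 kcal/mol in electronic energy between the separate, relaxed molecules of the two sides at B3LYP-D3(BJ)/6-31G(d)//B3LYP-D3(BJ)/def2-SVP in the gas phase. The remaining entry is a reaction energy of -51.9 kcal/mol in electronic energy between the separate, relaxed molecules of the two sides at PBE0-D3(BJ)/def2-SVP//B3LYP-D3(BJ)/def2-SVP in the gas phase. Outside that comparison, ωB97M-V/def2-TZVP, which benchmarks usually find more accurate, gives this step a barrier of 23.0 kcal/mol and a reaction energy of -36.6 kcal/mol on the same geometries.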